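At the reactant end of the path lies `C[C:4]1=[CH:3][CH2:11][CH:6]=[C:10](Cc2ccccc2)[CH2:9]1`, a six-membered ring of carbon atoms with a methyl and a benzyl substituent. Double bonds stand at C3-C4 and C6-C10. C4 carries the methyl group and C10 the benzyl group. The saturated ring carbons C9 and C11 are not neighbours: C3 and C4 link them on one side, C6 and C10 on the other. Each of the two carries two hydrogens, and the ones that leave are here called H9 on C9 and H11 on C11. What the calculation shows here concerns this one molecule and this one step.

The reaction as drawn is `C[C:4]1=[CH:3][CH2:11][CH:6]=[C:10](Cc2ccccc2)[CH2:9]1>>C[c:4]1[cH:3][cH:11][cH:6][c:10](Cc2ccccc2)[cH:9]1.[H][H]`. The step drawn here, read from left to right, is a loss of dihydrogen from a cyclohexa-1,4-diene to an arene. Comparing the two sides of the drawing, H11-C11 and C9-H9 break and H11-H9 forms, which gives `[H][H]` beside `C[c:4]1[cH:3][cH:11][cH:6][c:10](Cc2ccccc2)[cH:9]1`. The ring of `C[c:4]1[cH:3][cH:11][cH:6][c:10](Cc2ccccc2)[cH:9]1` is written as an arene, whereas the left side draws C3-C4 and C6-C10 double and C11-C3, C11-C6, C4-C9 and C9-C10 single. The methyl and benzyl groups stand on the same ring atoms on both sides. Left open by the drawing are the place of the transition state on the path, its height, and the relation between the two bonds that break.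

Two conventions apply from here on. Unless something else is named, an energy here is an electronic energy at B3LYP-D3(BJ)/def2-SVP in the gas phase, and a barrier is counted from the minimum at the reactant end of the path. The bond orders are of Wiberg's kind, in the IAO basis.

On the computed path, the atoms to watch are H11 and H9, bonded to C11 and C9 as drawn. 2% into the stretch of the path in which the bonds change, the electronic energy at B3LYP-D3(BJ)/def2-SVP in the gas phase stands at 21.3 kcal/mol above the minimum at the reactant end of the path; H11-H9 is 1.62 Å long (bond order 0.04), H11-C11 is 1.16 Å long (0.87), C9-H9 is 1.15 Å long (0.87).

Where does the transition state lie? The transition state lies at 35% of the stretch of the path in which the bonds change, and judged by how far the bond changes have come, the transition state is central. How high does it stand? The calculation gives a barrier of 47.2 kcal/mol in electronic energy above the minimum at the reactant end of the path at B3LYP-D3(BJ)/def2-SVP in the gas phase, with a barrier of 51.0 kcal/mol in electronic energy above the minimum at the reactant end of the path at ωB97M-V/def2-TZVP//B3LYP-D3(BJ)/def2-SVP in the gas phase beside it.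

Do H11-C11 and C9-H9 change together, or one after the other? Along the path H11-C11 and C9-H9 change together. At the transition state, H11-C11 and C9-H9 are about equally far along. Along the path the bonds change in one stage. A further measure of position along the path is available for each bond. For the two bonds to carbon, H11-C11 is half changed at 35% of the stretch of the path in which the bonds change, and C9-H9 is half changed at 35% of that stretch. For the new bond, H11-H9 is half changed at 39% of that stretch.

Beyond the transition state, the bonds to look at again are H11-H9, H11-C11 and C9-H9. 95% into the stretch of the path in which the bonds change, the electronic energy at B3LYP-D3(BJ)/def2-SVP in the gas phase stands at 23.8 kcal/mol above the minimum at the reactant end of the path; H11-H9 is 0.77 Å long (bond order 0.93), H11-C11 is 2.11 Å long (0.05), C9-H9 is 2.09 Å long (0.05). The point at 95% of that stretch is not the path's end: its energy stands 23.9 kcal/mol above the minimum at the product end of the path. The step as drawn comes out with a -0.1 kcal/mol reaction energy in electronic energy between the minima at the two ends of the path at B3LYP-D3(BJ)/def2-SVP in the gas phase.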